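The question is how high the barrier of this step stands at each of five levels of theory on the same geometries, and how far each barrier lies from the one at the level where those geometries were optimised.

In `COC(=O)C[N+:7](=[CH2:2])[O-:3].C[CH:5]=[CH2:9]>>COC(=O)C[N:7]1[CH2:2][C@@H:5](C)[CH2:9][O:3]1`, N7 carries a methylene group that bears the ester group, and C2 is a bare methylene end joined to N7. O3 is bonded to N7 alone, with a formal negative charge on O3 and a formal positive charge on N7. The ester group sits one atom away from N7 and stands on none of the reacting atoms. On the alkene, C5 bears the methyl group and one hydrogen, and C9 is a bare methylene end.

As drawn, from left to right, this step is a 1,3-dipolar cycloaddition of a nitrone to an alkene.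

Two bonds form, C2-C5 and O3-C9. C2-N7 drops to a single bond, and C5-C9 drops to a single bond. The product ring runs from N7 through C2, C5, C9 and O3 back to N7, with the methyl group on C5 and the ester-bearing methylene group on N7.

The saddle point and the minima on both sides were optimised at B3LYP-D3(BJ)/def2-SVP, and each other level is a single point on those structures. At the saddle point the reacting atoms form a ring of five atoms, and the transition state is endo, with the methyl group as the reference group. How high is the barrier at the geometry's own level? What do the other levels give on the same structures?

What follows is electronic energy at B3LYP-D3(BJ)/def2-SVP in the gas phase, with each barrier counted from the separated molecules, wherever nothing else is named. For the step as drawn, the calculation finds a barrier of 8.5 kcal/mol above the separated molecules, in electronic energy at B3LYP-D3(BJ)/def2-SVP in the gas phase. The next single point brings a barrier of 14.7 kcal/mol above the separated molecules, in electronic energy at B3LYP/6-31G(d)//B3LYP-D3(BJ)/def2-SVP in the gas phase. A third level yields a barrier of 11.1 kcal/mol above the separated molecules, in electronic energy at PBE0-D3(BJ)/def2-TZVP//B3LYP-D3(BJ)/def2-SVP in the gas phase. The two levels that remain share one method name and differ in basis set. The first of this pair gives a barrier of 10.9 kcal/mol above the separated molecules, in electronic energy at ωB97X-D/def2-SVP//B3LYP-D3(BJ)/def2-SVP in the gas phase. The second gives a barrier of 15.3 kcal/mol above the separated molecules, in electronic energy at ωB97X-D/def2-TZVP//B3LYP-D3(BJ)/def2-SVP in the gas phase.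

Now the reaction energies. What does each level assign to the passage from `C=[N+]([O-])CC(=O)OC` and `C=CC` to `COC(=O)CN1C[C@@H](C)CO1`? The geometry's own level has a reaction energy that comes to -32.2 kcal/mol between the separate, relaxed molecules of the two sides, in electronic energy at B3LYP-D3(BJ)/def2-SVP in the gas phase. The next single point has a reaction energy that comes to -29.1 kcal/mol between the separate, relaxed molecules of the two sides, in electronic energy at B3LYP/6-31G(d)//B3LYP-D3(BJ)/def2-SVP in the gas phase. The third level in line has a reaction energy that comes to -34.8 kcal/mol between the separate, relaxed molecules of the two sides, in electronic energy at PBE0-D3(BJ)/def2-TZVP//B3LYP-D3(BJ)/def2-SVP in the gas phase. The first of the pair with one method name has a reaction energy that comes to -38.8 kcal/mol between the separate, relaxed molecules of the two sides, in electronic energy at ωB97X-D/def2-SVP//B3LYP-D3(BJ)/def2-SVP in the gas phase. The second of the pair has a reaction energy that comes to -32.8 kcal/mol between the separate, relaxed molecules of the two sides, in electronic energy at ωB97X-D/def2-TZVP//B3LYP-D3(BJ)/def2-SVP in the gas phase.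

How far does each barrier lie from the one at the geometry's own level? The levels come in the same order as before.

Set against B3LYP-D3(BJ)/def2-SVP, B3LYP/6-31G(d)//B3LYP-D3(BJ)/def2-SVP raises the barrier, counted from the separated molecules, by 6.2 kcal/mol; both barriers are in electronic energy in the gas phase. Next in line, set against B3LYP-D3(BJ)/def2-SVP, PBE0-D3(BJ)/def2-TZVP//B3LYP-D3(BJ)/def2-SVP raises the barrier, counted from the separated molecules, by 2.6 kcal/mol; both barriers are in electronic energy in the gas phase. For the first of the pair, set against B3LYP-D3(BJ)/def2-SVP, ωB97X-D/def2-SVP//B3LYP-D3(BJ)/def2-SVP raises the barrier, counted from the separated molecules, by 2.4 kcal/mol; both barriers are in electronic energy in the gas phase. For the second of the pair, set against B3LYP-D3(BJ)/def2-SVP, ωB97X-D/def2-TZVP//B3LYP-D3(BJ)/def2-SVP raises the barrier, counted from the separated molecules, by 6.8 kcal/mol; both barriers are in electronic energy in the gas phase.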